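`O=[S@@:5]1[CH2:1][CH:9]=[CH:4][C@@H:3](c2ccoc2)[O:6]1>>O=[S:5]=[O:6].c1cc(/[CH:3]=[CH:4]/[CH:9]=[CH2:1])co1`

`O=[N+]([O-])c1cccc([C@H:3]2[CH:4]=[CH:9][CH2:1][S@:5](=O)[O:6]2)c1>>O=[N+]([O-])c1cccc(/[CH:3]=[CH:4]/[CH:9]=[CH2:1])c1.O=[S:5]=[O:6]`

Read from left to right, both reactions drawn here are of one class: each is a retro-hetero-Diels-Alder loss of sulfur dioxide from a sultine to a diene.

The 3-furyl member and the 3-nitrophenyl member share one reacting core: a six-membered ring of S5, C1, C9, C4, C3 and O6, in that order around the ring. In each sultine, S5 bears a doubly bonded oxygen outside the ring and is joined to the ring oxygen O6 and to the methylene carbon C1. C9 and C4 are joined by the ring's carbon-carbon double bond, and C3 stands between C4 and O6 with one hydrogen. C1-S5 breaks, and C3-O6 breaks. No pair of atoms unbonded in the sultine becomes bonded. C1-C9 rises to a double bond, C4-C3 rises to a double bond, and C9-C4 drops to a single bond. O6-S5 rises to a double bond. The one group that differs sits on C3, the carbon at which C3-O6 breaks. In the 3-furyl member it is a furan ring, joined to C3 through a ring carbon that is not adjacent to the furan oxygen. In the 3-nitrophenyl member it is a benzene ring joined to C3, with a nitro group meta to that junction. Each reaction gives two products: sulfur dioxide, made of S5, O6 and the outer oxygen, and a diene with the chain C1, C9, C4, C3, its methylene end at C1 and the varied group on C3, drawn trans across the double bond between C3 and C4.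

No lower barrier is named where the two lie within 1.0 kcal/mol; the energies in both media rest on the geometries optimised in the gas phase; electronic energy and the level B3LYP-D3(BJ)/def2-SVP apply to every barrier here; a barrier means, for both members, the height above the reactant at its lowest located minimum.

For the 3-furyl member the barrier in the gas phase is 14.4 kcal/mol, for the 3-nitrophenyl member it is 15.9 kcal/mol: the 3-furyl member has the lower barrier, by 1.5 kcal/mol.

The 3-furyl member's barrier stands at 14.0 kcal/mol and the 3-nitrophenyl member's at 15.9 kcal/mol in a conductor-like polarizable continuum model of toluene: the 3-furyl member has the lower barrier, by 1.9 kcal/mol.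

From the gas phase to the conductor-like model of toluene the 3-furyl member's barrier moves by -0.4 kcal/mol and the 3-nitrophenyl member's by 0.0 kcal/mol; the gap, the 3-nitrophenyl member's barrier less the 3-furyl member's, goes from +1.5 kcal/mol to +1.9 kcal/mol: a move of 0.4 kcal/mol.

Over 240 counted pairs, made of 221 reactions of this class, a gap moves by 0.2 kcal/mol in the median where a barrier moves by 0.3 kcal/mol (sizes alone), and by 0.4 kcal/mol or less in eight pairs of ten; 117 of the pairs have a gap that is called in the gas phase: in the conductor-like model of toluene the order is kept in 112 of these, turned round in none and too close to call in 5; this pair is among those counted.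

As for a further pair of this class, the gap in the gas phase stands for the gap in the conductor-like model of toluene, give or take 0.4 kcal/mol in eight cases of ten; a barrier by itself moves by 0.3 kcal/mol in the median, more than a gap (0.2 kcal/mol) but less than twice as far; these numbers are on the change of medium alone, not on how true the continuum model is.

Here the gap moves by 0.4 kcal/mol, which is within the allowance of 0.4 kcal/mol; the 3-furyl member has the lower barrier in the gas phase and in the conductor-like model of toluene alike: the order holds.

How often such an estimate holds was counted on some computed cases of the class; for further cases it may hold less often.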